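The heavy atoms of the bonds at issue carry their labels in the reaction `C=[C:4](C/[CH:8]=[N:1]/C)[CH2:3][NH2:2]>>[NH:2]=[CH2:3].C=[C:4]1C[CH:8]1[NH:1]C`: C4-C8 and N1-H2 have to be made, and C3-C4 and N2-H2 have to be broken. By its class are meant the steps of two public data sets, computed anew, that share its pattern of bonds formed, broken and changed in order between the same elements.

The reactant is a single open-chain molecule that holds a primary amine and an imine. C4 is an alkene carbon: it carries a terminal methylene group through a double bond and has two single bonds to further carbons. One of these carbons is C3, a methylene carbon that bears the amino group, whose nitrogen is N2; H2 is one of the two hydrogens on N2. The other is an unlabelled methylene carbon that links C4 to C8. C8 is the imine carbon: it bears one hydrogen and is double-bonded to N1, and N1 carries a methyl group.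

In this step, H2 passes from N2 to N1. C3-N2 rises to a double bond, and C8-N1 drops to a single bond. At the saddle point, the reacting atoms C3, C4, C8, N1, H2 and N2 form a ring of six atoms.

One molecule enters the step and two leave it. One product is methanimine, with its new carbon-nitrogen double bond and one hydrogen on N2. The other is a methylenecyclopropane: its new three-membered ring holds C4, C8 and the unlabelled methylene carbon, and C8 bears N1 as a secondary amine nitrogen with its methyl group and the former H2.

Gas phase, electronic energies, barriers from the minimum at the reactant end of the path; the geometries come from B3LYP-D3(BJ)/def2-SVP. This step's barrier is 82.2 kcal/mol at M06-2X/def2-TZVP and 84.6 kcal/mol at ωB97M-V/def2-TZVP: it moves by +2.4 kcal/mol. Eight of ten of the 42 steps of its class computed alike show a move between -0.6 kcal/mol and +1.6 kcal/mol, with a median of +0.7 kcal/mol: this step lies over the upper end of that span. Add the class's median to a barrier at M06-2X/def2-TZVP: in eight of ten or more of these steps the sum lay within 1.3 kcal/mol of the barrier at ωB97M-V/def2-TZVP; on a next step of the class allow for as much. For this step the sum is 82.9 kcal/mol and the barrier at ωB97M-V/def2-TZVP 84.6 kcal/mol: 1.7 kcal/mol apart, outside the allowance; taken as it is, the barrier at M06-2X/def2-TZVP misses that at ωB97M-V/def2-TZVP by 2.4 kcal/mol; this step is itself among the 42 steps counted.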